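Look at the atoms that have to meet in `CO/[C:9](=[N:7]\C)[N-:4][N+:2]#[C:3]c1ccccc1Cl>>CO[c:9]1[n:7](C)[c:3](-c2ccccc2Cl)[n:2][n:4]1`. C3 carries a phenyl ring with a chlorine on the ring carbon next to the point of attachment, and it is triple-bonded to N2, which bears the formal positive charge. N7 carries a methyl group and is double-bonded to C9, and C9 holds a methoxy group and is tied to N4, which bears the formal negative charge. The step drawn here, read from left to right, is a ring closure of an N-imidoyl nitrile imine to a 4H-1,2,4-triazole.

Which bond has to form? C3-N7, and no bond is drawn as breaking. The product is drawn with a five-membered ring that carries the methoxy group, the methyl group and the chlorinated phenyl ring. So what do you ask next? How far has the new bond come at the saddle point, what has happened to C3-N2, C9-N7 and N4-C9 by then, and what charges do the two meeting atoms carry?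

Take these in turn. Bond orders are Wiberg bond orders in the IAO basis and charges are IAO charges, at B3LYP-D3(BJ)/def2-SVP. The optimised saddle point has C3-N7 measuring 2.43 Å at the transition state, and the ring closes with C3-N7 measuring 1.39 Å at the product end of the path. In bond order, the saddle point shows a C3-N7 bond order of 0.19 at the transition state. C3-N7 has made 13% of its change in bond order. And the other three bonds? There you find a C3-N2 bond order of 2.18, a C9-N7 bond order of 1.64 and an N4-C9 bond order of 1.13.

Now the charges. The path opens with a charge of 0.09 e on C3 at the reactant end of the path and a charge of -0.41 e on N7. The saddle point has a charge of 0.16 e on C3 at the transition state and a charge of -0.39 e on N7.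

Where does this point lie between the two ends? The saddle point is early, and along the path the bonds change in one stage.

How high is the climb? Unless the sentence names something else, read every energy as electronic energy with zero-point energy at ωB97M-V/def2-TZVP on geometries from B3LYP-D3(BJ)/def2-SVP in the gas phase and every barrier as measured from the reactant at its lowest located minimum. The calculation gives a barrier that comes to 4.9 kcal/mol in electronic energy with zero-point energy above the reactant at its lowest located minimum at ωB97M-V/def2-TZVP//B3LYP-D3(BJ)/def2-SVP in the gas phase. Does a continuum model move that value? At B3LYP-D3(BJ)/def2-SVP, in electronic energy, the SMD (solvation model based on density) continuum model of acetonitrile in place of the gas phase raises the barrier, counted from the reactant at its lowest located minimum, by 1.2 kcal/mol.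

And where does the step end? It ends with a reaction energy that comes to -56.5 kcal/mol in electronic energy with zero-point energy between the reactant and the product, each at its lowest located minimum at ωB97M-V/def2-TZVP//B3LYP-D3(BJ)/def2-SVP in the gas phase.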